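The question is how high the barrier of this step stands and what that number depends on: `C[C:6]#[N+:4][CH2-:9].C[C:1]#[C:2]c1cccc([N+](=O)[O-])c1>>C[C:6]1=[N:4][CH2:9][C:1](C)=[C:2]1c1cccc([N+](=O)[O-])c1`. C1 carries a methyl group and C2 carries a nitrophenyl ring, so the alkyne is substituted at both ends. In the other molecule, C6 carries a methyl group and is bonded to N4, which also bears the methylene end C9. As drawn, N4 has a positive and C9 a negative formal charge. The new bonds are C6-C2 and C9-C1, and C2-C1 and C6-N4, triple bonds as drawn, are double bonds in the product. The product holds a ring of five atoms.

The step drawn here, read from left to right, is a 1,3-dipolar cycloaddition of a nitrile ylide to an alkyne.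

The forecaster reasoned that nitrile ylides were among the most reactive dipoles, so that barriers with ordinary partners should be low. The forecaster expected the nitrophenyl ring on C2 to lower the alkyne's empty orbital. The forecaster judged that the methyl group on C1 and the stiffness of an internal alkyne would cost only a little. It reasoned that this small cost would count against the ylide's intrinsically low barrier. For the overall energy, the forecaster argued that a weak pi bond and a charge-separated ylide would give way to two new carbon-carbon sigma bonds, and that the conjugated ring should make the step strongly exothermic.

The level is ωB97M-V/def2-TZVP//B3LYP-D3(BJ)/def2-SVP in the gas phase and the energies are given in electronic energy, unless something else is named; a barrier is counted from the separated molecules. How high the saddle point stands is the first thing to settle. The calculation arrives at a barrier in electronic energy above the separated molecules at ωB97M-V/def2-TZVP//B3LYP-D3(BJ)/def2-SVP in the gas phase that comes to 8.3 kcal/mol. The blind forecast of 9.0 kcal/mol for the barrier in electronic energy above the separated molecules at ωB97M-V/def2-TZVP//B3LYP-D3(BJ)/def2-SVP in the gas phase lies 0.7 kcal/mol over the calculated value and counts as a hit.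

The next matter is the level of theory. Keeping the structures of the saddle point and of the minima on both sides as B3LYP-D3(BJ)/def2-SVP gave them, the barrier in electronic energy above the separated molecules in the gas phase is 5.0 kcal/mol at B3LYP-D3(BJ)/def2-SVP, 5.7 kcal/mol at PBE0-D3(BJ)/def2-TZVP, 9.6 kcal/mol at ωB97X-D/def2-TZVP and 8.3 kcal/mol at ωB97M-V/def2-TZVP. Two shifts come from taking the geometry's own level as the reference. First, set against B3LYP-D3(BJ)/def2-SVP, PBE0-D3(BJ)/def2-TZVP//B3LYP-D3(BJ)/def2-SVP moves the barrier, counted from the separated molecules, by 0.7 kcal/mol, which counts as about the same, both in electronic energy in the gas phase. Second, set against B3LYP-D3(BJ)/def2-SVP, ωB97X-D/def2-TZVP//B3LYP-D3(BJ)/def2-SVP raises the barrier, counted from the separated molecules, by 4.6 kcal/mol, both in electronic energy in the gas phase.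

What remains is where the step leads. The path ends with a reaction energy of -91.3 kcal/mol in electronic energy between the minima at the two ends of the path at ωB97M-V/def2-TZVP//B3LYP-D3(BJ)/def2-SVP in the gas phase. The geometry's own level gives a reaction energy of -84.1 kcal/mol in electronic energy between the minima at the two ends of the path at B3LYP-D3(BJ)/def2-SVP in the gas phase. The step also has a reaction energy of -95.1 kcal/mol in electronic energy between the separate, relaxed molecules of the two sides at ωB97M-V/def2-TZVP//B3LYP-D3(BJ)/def2-SVP in the gas phase. The blind forecast of -78.0 kcal/mol for the reaction energy in electronic energy between the separate, relaxed molecules of the two sides at ωB97M-V/def2-TZVP//B3LYP-D3(BJ)/def2-SVP in the gas phase lies 17.1 kcal/mol over the calculated value.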